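Notes to self on a pair of cycloadditions that differ in one group. The dipole is `CC/[CH:2]=[N+:7](/C)[CH2-:3]`: C2 carries an ethyl group, C3 is a bare methylene end with the formal minus charge, and N7 between them bears a methyl group and the formal plus charge. One alkyne is `c1cncc([C:8]#[CH:4])c1`, with the 3-pyridyl group on C8 and a hydrogen on C4. The other is `OC[C:8]#[CH:4]`, with the hydroxymethyl group on C8 and again a hydrogen on C4. The reaction as drawn for the 3-pyridyl member is `CC/[CH:2]=[N+:7](/C)[CH2-:3].c1cncc([C:8]#[CH:4])c1>>CC[C@@H:2]1[N:7](C)[CH2:3][C:8](c2cccnc2)=[CH:4]1`. Two bonds form, C2-C4 and C3-C8, and the product holds a five-membered ring of C2, N7, C3, C8 and C4. The one change sits on C8 itself, one end of the new bond C3-C8.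

The forecaster reasoned that the barrier would depend mainly on how well the alkyne accepts electron density from the dipole. It expected the 3-pyridyl ring to lower the acceptor orbital of the alkyne and to stabilise the transition state by conjugation. A hydroxymethyl group should offer neither. The forecaster concluded that the 3-pyridyl member would have the lower barrier by a definite gap.

Energies are given in electronic energy at ωB97M-V/def2-TZVP//B3LYP-D3(BJ)/def2-SVP in the gas phase, unless something else is named, and a barrier is counted from the separated molecules. The blind forecast that the 3-pyridyl member would have the lower barrier does not hold: the barrier in electronic energy above the separated molecules at ωB97M-V/def2-TZVP//B3LYP-D3(BJ)/def2-SVP in the gas phase for the hydroxymethyl member, -0.3 kcal/mol, is lower than that for the 3-pyridyl member, 1.1 kcal/mol. As for the size, the blind forecast of 3.0 kcal/mol for the gap by which the 3-pyridyl member would lie below the other, both barriers taken in electronic energy above the separated molecules at ωB97M-V/def2-TZVP//B3LYP-D3(BJ)/def2-SVP in the gas phase, came out 4.4 kcal/mol too large. Counted member against member, the barrier in electronic energy above the separated molecules at ωB97M-V/def2-TZVP//B3LYP-D3(BJ)/def2-SVP in the gas phase of the 3-pyridyl member lies 1.4 kcal/mol above that of the hydroxymethyl member.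

Now the transition states, each with its reacting atoms in a ring of five atoms. By bond order is meant the Wiberg bond order in the IAO basis, by charge the IAO charge, at B3LYP-D3(BJ)/def2-SVP. The two members are about the same in the mean share of their change in bond order that the two forming bonds have made, the charge on C2 and the charge on C8, all at the transition state. Spend the attention on what differs. With the group on C8, the bond to ask about is C3-C8, beside its partner C2-C4. C2-C4 and C3-C8 are about equally far along at the transition state of the hydroxymethyl member. How evenly the two forming bonds change in each member is the next question, and the synchronicity at the transition state of the 3-pyridyl member, 0.77, is smaller than that at the transition state of the hydroxymethyl member, 0.97.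

The two remaining reacting carbons are C3 and C4. The charge on C3 at the transition state of the hydroxymethyl member, -0.34 e, is more negative than that at the transition state of the 3-pyridyl member, -0.31 e. The charge on C4 at the transition state of the hydroxymethyl member, -0.27 e, is more negative than that at the transition state of the 3-pyridyl member, -0.24 e. Now the position on the path: the transition state is early in both members.

Where does the step end? The 3-pyridyl side comes to a reaction energy for the 3-pyridyl member of -86.6 kcal/mol in electronic energy between the separate, relaxed molecules of the two sides at ωB97M-V/def2-TZVP//B3LYP-D3(BJ)/def2-SVP in the gas phase. Beside it stands a reaction energy for the hydroxymethyl member of -87.6 kcal/mol in electronic energy between the separate, relaxed molecules of the two sides at ωB97M-V/def2-TZVP//B3LYP-D3(BJ)/def2-SVP in the gas phase.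

One last check, on the level used for the geometries: the barrier in electronic energy above the separated molecules at B3LYP-D3(BJ)/def2-SVP in the gas phase for the hydroxymethyl member, -3.1 kcal/mol, and that for the 3-pyridyl member, -3.1 kcal/mol, are about the same.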